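Look at what sits on the reacting atoms. In `O=[C:9]=[CH:1]F`, C1 bears a fluorine and a hydrogen, and C9 next to it carries the carbonyl oxygen. In `CC(C(C)C)=[C:3]=[O:6]`, C3 is double-bonded to O6 and to a carbon that bears a methyl group and an isopropyl group. Here is the step as drawn: `O=[C:9]=[CH:1]F.CC(C(C)C)=[C:3]=[O:6]>>C/C(C(C)C)=[C:3]1\[C@H:1](F)[C:9](=O)[O:6]1`. The step drawn here, read from left to right, is a [2+2] cycloaddition of two ketenes to a 4-alkylidene beta-lactone (the diketene type). You can read the changes straight off the drawing: C1-C3 forms and C9-O6 forms. C1-C9 drops to a single bond, and C3-O6 drops to a single bond. The product holds a four-membered ring.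

What would you forecast from that alone? The forecaster reasoned that the oxygen's approach in the plane of its ketene would avoid a forbidden geometry. The forecaster argued that the methyl and isopropyl groups beside C3 would raise the barrier, and that losing the cumulated bonds in both partners would raise it too. The forecaster expected a downhill step, since two cumulated double bonds would be traded for two new single bonds. It thought that the four-membered ring and the fluorine on a saturated ring carbon would give some of that energy back.

Time for the energies. The level is ωB97M-V/def2-TZVP//B3LYP-D3(BJ)/def2-SVP in the gas phase and the energies are given in electronic energy, unless something else is named; a barrier is counted from the separated molecules. Start from the bare count: the calculation gives a 14.6 kcal/mol barrier in electronic energy above the separated molecules at ωB97M-V/def2-TZVP//B3LYP-D3(BJ)/def2-SVP in the gas phase. The blind forecast of 27.0 kcal/mol for the barrier in electronic energy above the separated molecules at ωB97M-V/def2-TZVP//B3LYP-D3(BJ)/def2-SVP in the gas phase lies 12.4 kcal/mol over the calculated value.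

What happens as you walk through the kinds of energy? The next stop brings a 15.8 kcal/mol barrier in electronic energy with zero-point energy above the separated molecules at ωB97M-V/def2-TZVP//B3LYP-D3(BJ)/def2-SVP in the gas phase. Then comes a 15.2 kcal/mol barrier in enthalpy above the separated molecules at ωB97M-V/def2-TZVP//B3LYP-D3(BJ)/def2-SVP in the gas phase. The step after that shows a 28.1 kcal/mol barrier in free energy (harmonic, 1 atm) above the separated molecules at ωB97M-V/def2-TZVP//B3LYP-D3(BJ)/def2-SVP in the gas phase. Another treatment of the low modes yields a 28.8 kcal/mol barrier in free energy (low modes after Grimme, 1 atm) above the separated molecules at ωB97M-V/def2-TZVP//B3LYP-D3(BJ)/def2-SVP in the gas phase.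

What is a standard state? For dissolved molecules, it is the fixed concentration of each species at which a free energy is quoted, in place of a fixed gas pressure. On that footing you find a 26.2 kcal/mol barrier in free energy (harmonic, 1 M) above the separated molecules at ωB97M-V/def2-TZVP//B3LYP-D3(BJ)/def2-SVP in the gas phase. The low-mode treatment then gives a 26.9 kcal/mol barrier in free energy (low modes after Grimme, 1 M) above the separated molecules at ωB97M-V/def2-TZVP//B3LYP-D3(BJ)/def2-SVP in the gas phase.

So far every count began at the separated molecules. Where else can you start? A second zero gives a 17.8 kcal/mol barrier in electronic energy above the complex of the two partners at ωB97M-V/def2-TZVP//B3LYP-D3(BJ)/def2-SVP in the gas phase. The same zero carries an 18.2 kcal/mol barrier in electronic energy with zero-point energy above the complex of the two partners at ωB97M-V/def2-TZVP//B3LYP-D3(BJ)/def2-SVP in the gas phase. It also carries a 21.2 kcal/mol barrier in free energy (harmonic, 1 M) above the complex of the two partners at ωB97M-V/def2-TZVP//B3LYP-D3(BJ)/def2-SVP in the gas phase. Beside that stands a 20.0 kcal/mol barrier in free energy (low modes after Grimme, 1 M) above the complex of the two partners at ωB97M-V/def2-TZVP//B3LYP-D3(BJ)/def2-SVP in the gas phase.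

Where does the step lead? The blind forecast of -19.0 kcal/mol for the reaction energy in electronic energy between the separate, relaxed molecules of the two sides at ωB97M-V/def2-TZVP//B3LYP-D3(BJ)/def2-SVP in the gas phase lies 24.3 kcal/mol over the calculated value. The path has a -40.2 kcal/mol reaction energy in electronic energy between the minima at the two ends of the path at ωB97M-V/def2-TZVP//B3LYP-D3(BJ)/def2-SVP in the gas phase. The step shows a -43.3 kcal/mol reaction energy in electronic energy between the separate, relaxed molecules of the two sides at ωB97M-V/def2-TZVP//B3LYP-D3(BJ)/def2-SVP in the gas phase. You also find a -37.1 kcal/mol reaction energy in electronic energy between the minima at the two ends of the path at B3LYP-D3(BJ)/def2-SVP in the gas phase.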